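What happens along the path of the step `CC[C@:2]12C(OC)=[CH:5][C@H:10]([N:3]=[N:7]1)[N:8]=[N:6]2>>CC[c:2]1c(OC)[cH:5][cH:10][n:3][n:7]1.[N:8]#[N:6]`, how high is its barrier, and where does its transition state lie?

C2 carries the ethyl group, and the carbon next to it carries the methoxy group. That carbon is doubly bonded to C5, which bears a hydrogen and leads on to C10, and C10 bears a hydrogen as well. C2 and C10 are the two bridgeheads of the bicycle. The pair N6 and N8 spans them on one side, and the pair N3 and N7 spans them on another. Two bonds break, C2-N6 and N8-C10, so N6 and N8 leave as `N#N` and the rest of the molecule remains as `CCc1nnccc1OC`.

The step drawn here, read from left to right, is a retro-Diels-Alder loss of dinitrogen from the bicyclic adduct of an azine and an alkyne.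

From the structures one would expect both products to be much more stable than the bicycle, and the transition state should then lie early, close to the reactant. The forecaster reasoned that the stable ring and the triple bond would pull the barrier down. It reasoned that the ethyl group on C2 and the methoxy group beside it would help C2 carry partial positive or radical character, though it was probably mistaken about the methoxy group, which donates to C5 and not to C2. On the forecaster's reasoning, C2-N6 should change before N8-C10, and the bond at the hydrogen-bearing C10 should catch up afterward. No open intermediate should appear, since the forecaster argued that any such species would collapse at once to the ring, and the path should run in one stage.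

One convention comes first: unless something else is named, an energy here is an electronic energy at B3LYP-D3(BJ)/def2-SVP in the gas phase and a barrier is counted from the minimum at the reactant end of the path. Likewise, by bond order is meant the Wiberg bond order in the IAO basis, by charge the IAO charge.

How high is the barrier? The calculation gives a barrier of 2.0 kcal/mol above the minimum at the reactant end of the path, in electronic energy at ωB97M-V/def2-TZVP//B3LYP-D3(BJ)/def2-SVP in the gas phase. The path's own profile has a barrier of 1.0 kcal/mol above the minimum at the reactant end of the path, in electronic energy at B3LYP-D3(BJ)/def2-SVP in the gas phase. The blind forecast of 12.0 kcal/mol for the barrier in electronic energy above the minimum at the reactant end of the path at B3LYP-D3(BJ)/def2-SVP in the gas phase turned out 11.0 kcal/mol too high.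

Where does the transition state lie? The transition state is reached at 13% of the stretch of the path in which the bonds change. The blind forecast that the transition state would be early holds: judged by how far the bond changes have come at the transition state, 21% on average (under 40% early, over 60% late), the transition state is early; the per cent of the stretch says where it lies on the way, which is another measure.

Do C2-N6 and N8-C10 change together or one after the other? The blind forecast that C2-N6 would change before N8-C10 along the path does not hold: along the path N8-C10 and C2-N6 change together. C2-N6 is half changed at 34% of the stretch of the path in which the bonds change, and N8-C10 is half changed at 33% of that stretch. As for the form of the path, the blind forecast that the path would run in one stage holds: along the path the bonds change in one stage.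

Looking at the bonds from C2 to N6 and from C10 to N8, 51% of the way along the stretch of the path in which the bonds change, the electronic energy at B3LYP-D3(BJ)/def2-SVP in the gas phase lies 16.0 kcal/mol below the minimum at the reactant end of the path; C2-N6 measures 2.01 Å (bond order 0.26), N8-C10 measures 2.04 Å (0.25). Staying with C2 and C10, 100% of the way along that stretch, the energy lies at -46.8 kcal/mol; C2-N6 measures 2.42 Å (bond order 0.05), N8-C10 measures 2.47 Å (0.05).

The path goes on beyond the point at 100% of that stretch: the energy there is still 17.8 kcal/mol above the minimum at the product end of the path. The step has a reaction energy that comes to -64.6 kcal/mol between the minima at the two ends of the path, in electronic energy at B3LYP-D3(BJ)/def2-SVP in the gas phase.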